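`FC(F)(F)/[N:9]=[CH:8]/[C:6]1=[C:2]([CH3:1])CCCC1`

On the left of the drawing a methyl group, C1, sits on the ring carbon C2, and a trifluoromethyl group sits on the imine nitrogen N9: `FC(F)(F)/[N:9]=[CH:8]/[C:6]1=[C:2]([CH3:1])CCCC1>>FC(F)(F)[NH:9]/[CH:8]=[C:6]1/CCCC[C:2]1=[CH2:1]`. Is the chain between C1 and N9 unbroken? C1 is joined to C2, C2 is doubly bonded to C6, C6 is joined to the imine carbon C8, and C8 is doubly bonded to N9. Which hydrogen moves? H1, one of the three on C1.

Which bonds must change? H1-C1 breaks and H1-N9 forms. C1-C2 rises to a double bond, C2-C6 drops to a single bond, C6-C8 rises to a double bond and C8-N9 drops to a single bond.

As drawn, from left to right, this step is a [1,5] sigmatropic shift of hydrogen from a methyl group, cis to the imine carbon and facing the lone pair of nitrogen, to the nitrogen of a 1-azadiene, giving a dienamine.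

From these structures the trifluoromethyl group would make N9 a reluctant acceptor of the hydrogen. The forecaster judged that giving up a tetrasubstituted ring double bond for an exocyclic methylene would cost energy. The forecaster concluded that the step should run uphill and that the transition state should be late. The forecaster reasoned that an imine nitrogen would help the barrier a little, and that the electron-poor N9 would take that help back. The forecaster pictured a single saddle with no intermediate, and it expected H1-C1 to change before H1-N9.

None of that is to be taken on trust, so the terms come next. Here the level is B3LYP-D3(BJ)/def2-SVP in the gas phase, energies are told in electronic energy and a barrier is measured from the minimum at the reactant end of the path, save where something else is named. Bond orders are Wiberg bond orders in the IAO basis and charges are IAO charges.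

Where does the transition state lie? The transition state comes at 47% of the stretch of the path in which the bonds change.

What do H1-N9 and H1-C1 look like at that point? Once 47% of the stretch of the path in which the bonds change lies behind, the electronic energy at B3LYP-D3(BJ)/def2-SVP in the gas phase has come to 26.8 kcal/mol above the minimum at the reactant end of the path; H1-N9 measures 1.32 Å (bond order 0.43), H1-C1 measures 1.39 Å (0.44).

How high is the climb to this saddle? The calculation arrives at a 30.6 kcal/mol barrier at ωB97M-V/def2-TZVP//B3LYP-D3(BJ)/def2-SVP in the gas phase, in electronic energy, above the minimum at the reactant end of the path. The path itself carries a 26.8 kcal/mol barrier at B3LYP-D3(BJ)/def2-SVP in the gas phase, in electronic energy, above the minimum at the reactant end of the path. The blind forecast of 33.0 kcal/mol for the barrier in electronic energy above the minimum at the reactant end of the path at B3LYP-D3(BJ)/def2-SVP in the gas phase came out 6.2 kcal/mol too high.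

The character of the saddle: the blind forecast that the transition state would be late does not hold: the two forming and breaking bonds have made 52% of their change in bond order at the transition state, on average: by that measure (under 40% early, over 60% late) it is central; where it lies on the way, in per cent of the stretch, is another measure.

Do H1-C1 and H1-N9 change together or one after the other? At the transition state, H1-C1 and H1-N9 are about equally far along. The blind forecast that H1-C1 would change before H1-N9 along the path stays open: the calculation does not settle it.

In how many stages does the path run? The forecast that the path would run in one stage holds: the path runs in one stage.

Where do H1-N9 and H1-C1 stand at the last point of the stretch? Once 99% of the stretch of the path in which the bonds change lies behind, the electronic energy at B3LYP-D3(BJ)/def2-SVP in the gas phase has come to 10.3 kcal/mol above the minimum at the reactant end of the path; H1-N9 measures 1.02 Å (bond order 0.82), H1-C1 measures 1.93 Å (0.05).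

The path goes on beyond the point at 99% of that stretch: the energy there is still 7.7 kcal/mol above the minimum at the product end of the path. The calculation gives a 2.6 kcal/mol reaction energy at B3LYP-D3(BJ)/def2-SVP in the gas phase, in electronic energy, between the minima at the two ends of the path.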